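Look at these structures the way the forecaster did: `NS(=O)(=O)O[c:1]1ccc([cH:5][cH:7]1)NC(=O)C1CCCCCC1.F[C:9](F)F>>N(C(=O)C1CCCCCC1)C1=CC=[C:1](OS(=O)(N)=O)[C@H:7]([CH:5]1)[C:9](F)(F)F`. What comes to mind here? The forecaster reasoned that the trifluoromethyl radical should be pyramidal, reactive and strongly electron-seeking. The drawing shows an addition of a small carbon radical to a ring carbon of a six-membered aromatic ring. You can read the changes off the drawing: C7-C9 forms and no bond breaks. As drawn, C1-C7 and C7-C5 drop to single bonds in the product.

So how high should the barrier be? The forecaster expected an early transition state with little electronic barrier. It reasoned that the amide nitrogen should make the ring moderately electron-rich and should give only weak help at C7. It judged that attack next to the sulfamate oxygen should be neither especially favoured nor strongly hindered, since the sulfonyl group would withdraw much of that oxygen's donation. It concluded that the substituents should shift the barrier only slightly.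

What would be left to pay for? The forecaster argued that the main cost should be entropy, the price of bringing two separate species together at standard pressure. It reasoned that this cost and the small electronic term would make up the barrier. And the forming bond? The forecaster inferred that C7-C9 should be long at an early transition state, well beyond a normal single bond.

Now you can set all of this beside the calculation. For what comes next, the zero is the isolated molecules, with gas-phase free energy (1 atm, 298 K, low modes treated after Grimme). Coordinates and energies rest on the neural network potential OrbMol v2.

How high is the climb? The computation gives a 15.1 kcal/mol barrier. The blind guess of 10.5 kcal/mol for the barrier was 4.6 kcal/mol too low. One starting conformer stands behind the barrier.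

For the two sides of the step, you have a reaction energy of -9.6 kcal/mol, between the separated, relaxed molecules of both sides.

Now the geometry, and take the ring bonds C1-C7 and C7-C5 to begin with. In the computed structures you read C1-C7 measuring 1.38 Å in the path's first minimum and C7-C5 measuring 1.39 Å at the reactant end of the path. Then come C1-C7 measuring 1.40 Å at the saddle point and C7-C5 measuring 1.41 Å at the saddle point. Beyond those stand C1-C7 measuring 1.49 Å at the end of the path, C7-C5 measuring 1.50 Å in the path's last minimum and C7-C9 measuring 1.54 Å in the path's last minimum.

And the new bond at the saddle point? The computed structure has C7-C9 at 2.20 Å in the transition structure. The forecast of 2.32 Å for C7-C9 lay 0.12 Å too long. The potential aims to copy ωB97M-V/def2-TZVPD. The energy of the separated reactants was raised by four tenths of a kcal/mol, a shift fitted to DFT on related steps.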